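`N#CC/[CH:7]=[S+:8]/[O-:4].COC(=O)C[C:1]#[CH:2]`

The ring to watch has five atoms: C7, S8 and O4 on one side, C1 and C2 on the other. They come from `N#CC/[CH:7]=[S+:8]/[O-:4]` and the alkyne `COC(=O)C[C:1]#[CH:2]`, and the step as drawn is `N#CC/[CH:7]=[S+:8]/[O-:4].COC(=O)C[C:1]#[CH:2]>>COC(=O)C[C:1]1=[CH:2][C@@H:7](CC#N)[S:8][O:4]1`. Two bonds form, C7-C2 and O4-C1, and the ring closes. C7-S8 drops to a single bond, and C1-C2 drops from a triple to a double bond. The ester group stays outside the ring, one methylene away from C1.

The comparison swaps one group. In the cyanomethyl member C7 carries the cyanomethyl group. In the cyclopropyl member the partner of the alkyne is `C1CC1/[CH:7]=[S+:8]/[O-:4]`, with a cyclopropyl ring on that same carbon. The alkyne is identical in both. The change sits directly on C7, an atom that gains a bond, inside the reacting ring. O4 and C1 carry nothing new.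

Open points for these notes: what does the swap do to the barrier? Does the bond at C7 respond at the transition state, or the other new bond, or both? Where does the step end in each case?

For the energies here, the level is ωB97M-V/def2-TZVP//B3LYP-D3(BJ)/def2-SVP in the gas phase, the energies are given in electronic energy and a barrier is counted from the separated molecules, unless something else is named. In the calculation, going from the cyanomethyl member to the cyclopropyl member raises the barrier in electronic energy above the separated molecules at ωB97M-V/def2-TZVP//B3LYP-D3(BJ)/def2-SVP in the gas phase by 1.6 kcal/mol, from 17.3 kcal/mol to 18.9 kcal/mol. Now the barriers from the geometry optimisations: the barrier in electronic energy above the separated molecules at B3LYP-D3(BJ)/def2-SVP in the gas phase for the cyclopropyl member, 8.8 kcal/mol, is higher than that for the cyanomethyl member, 6.7 kcal/mol.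

On to the two transition states, one bond at a time. The group sits on C7. The next bond to ask about is C7-C2. The optimised saddle points have 2.15 Å for C7-C2 and 2.28 Å for O4-C1 at the transition state of the cyanomethyl member and 2.15 Å for C7-C2 and 2.21 Å for O4-C1 at the transition state of the cyclopropyl member. For the bond data, bond orders are Wiberg bond orders in the IAO basis, at B3LYP-D3(BJ)/def2-SVP. Side by side, the two members are about the same in the C7-C2 distance, the share of its change in bond order that C7-C2 has made and the share of its change in bond order that O4-C1 has made, all at the transition state.

What about O4-C1? O4 stands two bonds from C7, through S8. Measured across the gap in each optimised structure, O4-C1 at the transition state of the cyclopropyl member, 2.21 Å, is shorter than that bond at the transition state of the cyanomethyl member, 2.28 Å. As for the place on the path, the transition state is early in both members.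

Where does the step end? The ring product is `COC(=O)CC1=C[C@@H](CC#N)SO1` in one case and `COC(=O)CC1=C[C@H](C2CC2)SO1` in the other. Comparing the two, the reaction energy in electronic energy between the separate, relaxed molecules of the two sides at ωB97M-V/def2-TZVP//B3LYP-D3(BJ)/def2-SVP in the gas phase for the cyanomethyl member, -58.9 kcal/mol, is lower than that for the cyclopropyl member, -54.8 kcal/mol.

Which way does the barrier go with the O4-C1 distance at the transition state in this pair?

In this pair the lower barrier in electronic energy above the separated molecules at ωB97M-V/def2-TZVP//B3LYP-D3(BJ)/def2-SVP in the gas phase goes with the longer O4-C1 distance at the transition state.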